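The reactant `COC(=O)c1ccc(/[CH:3]=[CH:4]\[O:5][CH2:7][CH:9]=[CH2:1])cc1` has a benzene ring on C3, and that ring carries the ester group para to C3. C3 also has one hydrogen and a double bond to C4. C4 has one hydrogen and is joined to O5. O5 is an ether oxygen joined to the methylene carbon C7. C7 is joined to C9, and C9 has a double bond to the terminal methylene carbon C1. Walking along the chain from C3 gives C4, O5, C7, C9 and C1, and the two ends of that chain, C3 and C1, are the carbons that get joined.

Check against the product `COC(=O)c1ccc([C@H:3]([CH2:1][CH:9]=[CH2:7])[CH:4]=[O:5])cc1`. There C3 keeps the ring and its hydrogen, is joined to C4 and C1, and is a stereocentre as drawn. C4 is now an aldehyde carbon with O5 as its oxygen. C1 is joined to C3 and C9, and C9 has a double bond to C7, which is now the terminal methylene carbon. The benzene ring and the ester group look the same on both sides of the arrow.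

Bond list, for my own use: C3-C1 forms and O5-C7 breaks. C4-O5 rises to a double bond, C7-C9 rises to a double bond, C3-C4 drops to a single bond, C9-C1 drops to a single bond. The six reacting atoms form a chair-shaped ring at the transition state.

As drawn, from left to right, this step is a Claisen-type [3,3]-sigmatropic rearrangement of an allyl vinyl or allyl aryl ether, sulfide or amine.

Next, the blind forecast, made from the structures alone. The forecaster reasoned that the aryl ring would stabilise the character developing at C3 by conjugation. The forecaster assumed that the ester group would not greatly alter this. The forecaster argued that the cis double bond would put the aryl group in an axial-like position and would raise the barrier somewhat. It expected a barrier a little below that of a simple allyl vinyl ether.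

The forecaster expected O5-C7 to change earlier along the path than C3-C1. The forecaster pictured a partly weakened O5-C7 with C3 and C1 still apart. A single transition state with no intermediate should couple the breaking and the forming, so the path should run in one stage. The transition state should lie near the midpoint of the path, with both partial bonds of intermediate length. The forecaster judged that position central.

Now to the calculation. The level is B3LYP-D3(BJ)/def2-SVP in the gas phase and the energies are given in electronic energy, unless something else is named; a barrier is counted from the minimum at the reactant end of the path. The bond orders are of Wiberg's kind, in the IAO basis.

The two bonds to watch along the path are C3-C1 and O5-C7, the one that forms and the one that breaks. Their lengths and bond orders say where the atoms stand at each point. 4% into the stretch of the path in which the bonds change, the electronic energy at B3LYP-D3(BJ)/def2-SVP in the gas phase stands at 13.3 kcal/mol above the minimum at the reactant end of the path; C3-C1 is 2.75 Å long (bond order 0.04), O5-C7 is 1.53 Å long (0.83).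

How high is the top of the path? The climb comes out as a barrier in electronic energy above the minimum at the reactant end of the path at B3LYP-D3(BJ)/def2-SVP in the gas phase that comes to 25.4 kcal/mol. Beside it stands a barrier in electronic energy above the minimum at the reactant end of the path at ωB97M-V/def2-TZVP//B3LYP-D3(BJ)/def2-SVP in the gas phase that comes to 31.4 kcal/mol. The blind forecast of 28.0 kcal/mol for the barrier in electronic energy above the minimum at the reactant end of the path at B3LYP-D3(BJ)/def2-SVP in the gas phase lies 2.6 kcal/mol over the calculated value.

Where on the path does that top stand? The transition state lies at 39% of the stretch of the path in which the bonds change. The blind forecast that the transition state would be central holds: judged by how far the bond changes have come, the transition state is central.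

Do the two bonds change together or one after the other? Take the breaking bond, then the forming one. O5-C7 reaches half of its change at 32% of the stretch of the path in which the bonds change, and C3-C1 reaches half of its change at 60% of that stretch. At the transition state, C3-C1 is less advanced than O5-C7. On sequence, the blind forecast that O5-C7 would change before C3-C1 along the path holds: along the path O5-C7 changes before C3-C1.

How many stages does the path have? The forecast that the path would run in one stage holds: the path has a single stage.

Then back to the same two bonds, C3-C1 and O5-C7, at a point beyond the top. 74% into the stretch of the path in which the bonds change, the electronic energy at B3LYP-D3(BJ)/def2-SVP in the gas phase stands at 14.9 kcal/mol above the minimum at the reactant end of the path; C3-C1 is 2.03 Å long (bond order 0.64), O5-C7 is 2.37 Å long (0.09).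

At 74% of that stretch the path is not yet at its end: the energy there lies 25.6 kcal/mol above the minimum at the product end of the path. The step has a reaction energy in electronic energy between the minima at the two ends of the path at B3LYP-D3(BJ)/def2-SVP in the gas phase that comes to -10.7 kcal/mol.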